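The forecaster thought first of a rearrangement in which all the changing bonds move within one ring of reacting atoms. The starting material is `CC(=O)O/[CH:9]=[CH:4]\[O:7][CH2:2]/[CH:5]=[CH:6]/C` and the product is `CC(=O)O[C@@H:9]([C@H:6](C)[CH:5]=[CH2:2])[CH:4]=[O:7]`. Read off the drawings, the job is plain. C9-C6 forms and O7-C2 breaks. C4-O7 rises to a double bond, which gives the aldehyde, and C2-C5 rises to a double bond, which gives the terminal alkene. C9-C4 drops to a single bond, and C5-C6 drops to a single bond. C9 carries the acetate oxygen and C6 carries a methyl group. The six reacting atoms make up the ring at the transition state, and the shape asked about is the boat.

On the barrier, the forecaster reasoned that the ester oxygen on C9 would act as a lone-pair donor at the carbon making the new bond. It reasoned that this should bring the barrier down against an unsubstituted parent, and that the ester carbonyl would temper that help somewhat. The methyl group on C6 was expected to cost a little in a boat. The forecaster argued that a boat would suffer from eclipsing along the backbone through O7, so it expected the barrier to lie above that of a chair.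

On geometry, the forecaster expected the bond changes to run fairly evenly. It thought that the breaking of the carbon-oxygen bond would run slightly ahead of the making of the carbon-carbon bond. It assumed that a boat would have wider gaps than a chair, and it guessed both partial bond lengths on that footing. The saddle point was expected to lie midway between starting material and product.

Now to the optimised saddle point, beginning with the new carbon-carbon bond. The structure has C9-C6 measuring 2.48 Å at the transition state, against C9-C6 measuring 1.54 Å at the product end of the path. The blind forecast of 2.25 Å for C9-C6 at the transition state was 0.23 Å too short. The ether bond comes next. It starts as O7-C2 measuring 1.43 Å at the reactant end of the path, and the saddle point has O7-C2 measuring 2.09 Å at the transition state. For this distance, the forecast of 1.95 Å for O7-C2 was 0.14 Å too short, which counts as a hit.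

Lengths say where the atoms are; bond orders say how much bonding is left. A word on terms: by bond order is meant the Wiberg bond order in the IAO basis, by charge the IAO charge, at B3LYP-D3(BJ)/def2-SVP. The calculation finds C9-C6 with a bond order of 0.25 at the transition state and O7-C2 with a bond order of 0.31. The four bonds around the rest of the ring are C4-O7 with a bond order of 1.46, C2-C5 with a bond order of 1.47 and C9-C4 with a bond order of 1.43, along with C5-C6 with a bond order of 1.48. Set against the product's values, C9-C6 has covered 26% of the way to its product bond order, while O7-C2 has covered 66% of the way to its product bond order. The breaking does lead, but by more than forecast, so these two changes run less evenly than the forecaster expected. In the same terms, the two forming and breaking bonds have made 46% of their change in bond order on average. On where the saddle point lies along the way, the blind forecast that the transition state would be central holds: the transition state is central.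

That leaves the height of the climb. The convention for energies: barriers are counted from the reactant at its lowest located minimum; unless something else is named they are given in free energy (harmonic, 1 atm), in the gas phase, at ωB97M-V/def2-TZVP//B3LYP-D3(BJ)/def2-SVP. With the geometry kept and the method varied, the barrier in free energy (harmonic, 1 atm) above the reactant at its lowest located minimum in the gas phase, always with the saddle point and the minima on both sides as optimised at B3LYP-D3(BJ)/def2-SVP, comes to 26.8 kcal/mol at B3LYP-D3(BJ)/def2-SVP, 32.6 kcal/mol at M06-2X/6-311+G(d,p), 34.2 kcal/mol at M06-2X/6-31G(d), 33.4 kcal/mol at M06-2X/def2-TZVP and 32.2 kcal/mol at ωB97M-V/def2-TZVP. The blind forecast of 31.0 kcal/mol for the barrier in free energy (harmonic, 1 atm) above the reactant at its lowest located minimum at ωB97M-V/def2-TZVP//B3LYP-D3(BJ)/def2-SVP in the gas phase was 1.2 kcal/mol too low, which counts as a hit.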